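`C[C:5](=[CH2:8])[N-:6][N+:4]#[C:3]c1cccc(F)c1`

Of the bonds that have to be made and broken, the drawing holds exactly one new sigma bond, C3-C8, and breaks none outright: `C[C:5](=[CH2:8])[N-:6][N+:4]#[C:3]c1cccc(F)c1>>C[C:5]1=[N:6][N:4]=[C:3](c2cccc(F)c2)[CH2:8]1`. The rest of the change is a shift of bond types along the chain. C5-C8 drops to a single bond, N6-C5 rises to a double bond, and C3-N4 drops to a double bond. The formal negative charge on N6 and the formal positive charge on N4 are both gone in the drawn product, `CC1=NN=C(c2cccc(F)c2)C1`, which carries a ring of five atoms.

The step drawn here, read from left to right, is a 1,5-electrocyclisation of an N-vinyl nitrile imine.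

How high is the barrier of this step, and what number does it take in each kind of energy? From which minimum does the count start?

For everything that comes next, the level is ωB97M-V/def2-TZVP//B3LYP-D3(BJ)/def2-SVP in the gas phase and the energies are given in electronic energy, unless something else is named; a barrier is counted from the reactant at its lowest located minimum. Forming C3-C8 costs a 13.5 kcal/mol barrier in electronic energy above the reactant at its lowest located minimum at ωB97M-V/def2-TZVP//B3LYP-D3(BJ)/def2-SVP in the gas phase.

The bare electronic energy is only the beginning of the ladder. Its next rung is a 12.8 kcal/mol barrier in electronic energy with zero-point energy above the reactant at its lowest located minimum at ωB97M-V/def2-TZVP//B3LYP-D3(BJ)/def2-SVP in the gas phase. As a shift, the barrier, counted from the reactant at its lowest located minimum, moves by 0.7 kcal/mol, which counts as about the same, when electronic energy with zero-point energy takes the place of electronic energy at B3LYP-D3(BJ)/def2-SVP in the gas phase.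

The enthalpy of activation is the difference in enthalpy between the saddle point and the reactant, with the zero-point and thermal energies of both included. The calculation places here a 12.2 kcal/mol barrier in enthalpy above the reactant at its lowest located minimum at ωB97M-V/def2-TZVP//B3LYP-D3(BJ)/def2-SVP in the gas phase. Seen as a shift, the barrier, counted from the reactant at its lowest located minimum, falls by 1.3 kcal/mol when enthalpy takes the place of electronic energy at B3LYP-D3(BJ)/def2-SVP in the gas phase.

Free energy is the next rung, and the harmonic treatment gives a 14.3 kcal/mol barrier in free energy (harmonic, 1 atm) above the reactant at its lowest located minimum at ωB97M-V/def2-TZVP//B3LYP-D3(BJ)/def2-SVP in the gas phase. The other standard state brings a 14.3 kcal/mol barrier in free energy (harmonic, 1 M) above the reactant at its lowest located minimum at ωB97M-V/def2-TZVP//B3LYP-D3(BJ)/def2-SVP in the gas phase. The treatment of the low modes is a further choice, and it yields a 13.7 kcal/mol barrier in free energy (low modes after Grimme, 1 atm) above the reactant at its lowest located minimum at ωB97M-V/def2-TZVP//B3LYP-D3(BJ)/def2-SVP in the gas phase. As a shift, the barrier, counted from the reactant at its lowest located minimum, moves by 0.2 kcal/mol, which counts as about the same, when free energy (low modes after Grimme, 1 atm) takes the place of electronic energy at B3LYP-D3(BJ)/def2-SVP in the gas phase. With both choices made, the entry is a 13.7 kcal/mol barrier in free energy (low modes after Grimme, 1 M) above the reactant at its lowest located minimum at ωB97M-V/def2-TZVP//B3LYP-D3(BJ)/def2-SVP in the gas phase.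

That leaves the starting point. The reactant is one molecule, so no separated partners and no complex enter the count. The lowest minimum of the reactant is one zero, and the minimum at the reactant end of the path is a zero of its own. From that second zero, the calculation arrives at a 13.5 kcal/mol barrier in electronic energy above the minimum at the reactant end of the path at ωB97M-V/def2-TZVP//B3LYP-D3(BJ)/def2-SVP in the gas phase.

Where does the step lead? The path ends with a reaction energy in electronic energy between the minima at the two ends of the path at B3LYP-D3(BJ)/def2-SVP in the gas phase that comes to -40.7 kcal/mol. The step has a reaction energy in electronic energy between the minima at the two ends of the path at ωB97M-V/def2-TZVP//B3LYP-D3(BJ)/def2-SVP in the gas phase that comes to -52.2 kcal/mol.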